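`C/C(CC#N)=[C:1]1\[CH2:3][C:9](=O)[O:8]1>>CC(CC#N)=[C:1]=[CH2:3].O=[C:9]=[O:8]`

`C/C(OC(C)C)=[C:1]1\[CH2:3][C:9](=O)[O:8]1>>CC(OC(C)C)=[C:1]=[CH2:3].O=[C:9]=[O:8]`

The two reactions shown share their class: either one, taken from left to right as drawn, is a loss of carbon dioxide from a 4-alkylidene beta-lactone to an allene.

The single change between the two structures is one group: the cyanomethyl member carries a cyanomethyl group where the isopropoxy member carries an isopropoxy group. The first is joined through its methylene carbon, the second through its oxygen. The left-hand side of each reaction is one molecule, a four-membered lactone ring with an exocyclic carbon-carbon double bond. Its ring atoms are C1, C3, C9 and O8; C9 bears the carbonyl oxygen, and C1 is the ring end of the exocyclic double bond. The right-hand side is two molecules, an allene and carbon dioxide. In both members C3-C9 and O8-C1 break, and the ring is gone. C3-C1 rises to a double bond, with C1 as the central allene carbon and C3 as a methylene end. C9-O8 rises to a double bond, and C9 with its two oxygens makes up the carbon dioxide. On the left-hand side the changed group stands on the exocyclic alkene carbon, which is bonded to C1. On the right-hand side it stands on that same carbon, now the allene end opposite C3. On each side the group is one atom further off than C1's neighbour.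

Lower means more negative or less positive, and a lower member is named only where the two differ by more than 1.0 kcal/mol; the structures of reactants and products were optimised once, at B3LYP-D3(BJ)/def2-SVP, and their harmonic frequencies come from that level too; a reaction energy is, for both members, the difference between the separate, relaxed molecules of the two sides, left-hand side subtracted from right-hand side; the level B3LYP-D3(BJ)/def2-SVP and the gas phase are common to the four reaction energies; each free energy is that of ideal gases at 1 atm and 298.15 K; both reactions split one molecule into two; the entropy gained with the new free motion enters only the free energy, with a minus sign.

In electronic energy the cyanomethyl member shows a reaction energy of 1.4 kcal/mol, the isopropoxy member one of -0.1 kcal/mol; the difference comes to 1.5 kcal/mol, and the lower value belongs to the isopropoxy member.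

In free energy the reaction energy of the cyanomethyl member is -12.5 kcal/mol and that of the isopropoxy member -14.2 kcal/mol; the two differ by 1.7 kcal/mol, with the isopropoxy member the lower.

The difference, the isopropoxy member's reaction energy less the cyanomethyl member's, is what a formal exchange would cost or give: the isopropoxy member's reaction forwards together with the cyanomethyl member's backwards.

As the kind of energy changes, the cyanomethyl member's reaction energy shifts by -13.9 kcal/mol, the isopropoxy member's by -14.1 kcal/mol; the difference was -1.5 kcal/mol and becomes -1.7 kcal/mol: a change of 0.2 kcal/mol.

In this class, where 51 pairs of 44 reactions are counted, a pair's difference changes by a median of 0.3 kcal/mol, against 14.1 kcal/mol for a reaction energy alone, both as sizes; in eight pairs out of ten the change is 0.5 kcal/mol or less; ranking is possible in electronic energy for 29 pairs: in free energy the ranking comes out the same in 28, opposite in none, too close to call in 1; this pair was itself counted for the class.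

If a pair is a new one of this class, the difference in electronic energy serves as the estimate in free energy, to within 0.5 kcal/mol eight times out of ten; the lower member stays the lower in 28 of 29 pairs that can be ranked; a difference changes by 0.3 kcal/mol in the median, a reaction energy on its own shifts by 14.1 kcal/mol: at least twice as much; whether the harmonic treatment is right in itself, these counts do not say.

In this pair the difference changes by 0.2 kcal/mol, within the rule's 0.5 kcal/mol; the ranking is the same both times: the isopropoxy member lies lower in electronic energy and in free energy.

How often such an estimate holds was counted on some computed cases of the class; for further cases it may hold less often.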